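A: Every bond survives the step, and start and end carry one and the same drawing. Here are `O=C1N(c2ccc(Cl)cc2/C1=C\[c:5]1[c:2]([n:3]c2n1ccs2)-[c:4]1[cH:7]c(OC)cc[c:1]1[O:6]C)C`, compound P, and `O(C)c1cc[c:12]([c:10](-[c:17]2[c:18](n3c(C)c(sc3[n:11]2)C)/[CH:16]=[N:15]/N=C(N)N)[c:14]1[N+]([O-])=[O:9])[O:8]C`, compound Q.

B: Each has a six-membered benzene ring joined by a single bond to the five-membered ring of a fused system. Both benzene rings carry another methoxy group further round, and both fused systems hold a sulfur atom and a bridgehead nitrogen.

A: The step, each time, is a rotation around the bond that joins two aromatic rings, through the flat form. The bonds to watch are C4-C2 in the first drawing and C10-C17 in the second. OrbMol v2 (a neural network potential) yielded both geometries and energies.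

B: What flanks each of those bonds?

A: Of the four atoms beside the axis of compound P, C1 bears a methoxy group, C7 bears a hydrogen, C5 bears an alkene or imine carbon and N3 is bare. Next to the axis of compound Q, C12 bears a methoxy group, C14 bears a nitro group, C18 bears an alkene or imine carbon and N11 is bare.

B: And further out?

A: The molecules differ in more than the groups next to the axis. Compound Q has methyl groups on the sulfur-containing ring, and its C16 is doubly bonded to N15, whereas the carbon on C5 in compound P is doubly bonded into a chlorine-bearing fused ring system.

B: How does compound P cross?

A: At the top C1 of compound P faces N3 and C7 faces C5. The twist about C4-C2 of compound P is about 45° at the outset, 8° at the top and about 60° at the finish. Where C1 of compound P passes N3, O6···N3 closes to 2.65 Å at the top.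

B: What does that crossing cost?

A: The scale is gas-phase electronic energy, from the starting minimum. On that scale the computation gives a climb of 4.8 kcal/mol to the saddle point for compound P. A single starting conformer stands behind each barrier. End minus start of compound P is 0.7 kcal/mol, too little to call one the lower.

B: The potential imitates ωB97M-V with def2-TZVPD. Now, how does compound Q cross?

A: At the top C12 of compound Q faces N11 and C14 faces C18. The angle between the two ring planes of compound Q is about 75° at the outset, 0° at the top and about 70° at the finish. At the top the torsion angle C12-C10-C17-C18 of compound Q comes to -179°. Where C12 of compound Q passes N11, the nearest approach is O8···N11 at 2.50 Å. Where C14 of compound Q passes C18, the nearest approach is O9···H16 at 2.46 Å. The angle C12-C10-C17 of compound Q stays at 121° throughout. C10-C17 of compound Q moves from 1.48 Å through 1.50 Å at the top to 1.48 Å. The group joined through C18-C16 of compound Q turns as well.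

B: And its energies?

A: The profile holds a 17.6 kcal/mol barrier for compound Q, with 15.7 kcal/mol for the reverse step of compound Q. The end of compound Q lies 1.9 kcal/mol above the start.

B: Each molecule has a single located saddle point here, and others may exist. Set the profiles side by side, then.

A: Compound P passes over a barrier 12.8 kcal/mol lower than that of compound Q.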